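The question is which bonds the step `CC(=O)[C:7]#[N+:9][N-:2]C.C[CH:1]=[O:4]>>CC(=O)[C:7]1=[N:9][N:2](C)[C@@H:1](C)[O:4]1` makes and which it takes apart, atom by atom. In the first molecule on the left, C7 carries an acetyl group and N2 carries a methyl group, with N9 between them; in the second, acetaldehyde, C1 carries a methyl group and a hydrogen and is double-bonded to O4, which has no further substituent.

As drawn, from left to right, this step is a 1,3-dipolar cycloaddition of a nitrile imine to a carbonyl group.

The nitrile imine is the chain C7, N9, N2, drawn with a triple bond between C7 and N9, a formal plus charge on N9 and a formal minus charge on N2. The product is one molecule with a five-membered ring of two carbons, two nitrogens and one oxygen, and its drawing has no formal charges. Two bonds form: C7-O4 joins the carbon end of the chain to the carbonyl oxygen, and N2-C1 joins the nitrogen end to the carbonyl carbon. No atom leaves either partner, and no bond is lost outright. O4-C1 drops to a single bond, and C7-N9 is drawn double in the product. C1 now has four different substituents, namely hydrogen, methyl, O4 and N2, and the product is drawn with one configuration at that centre.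

Each reaction energy is taken between the separate, relaxed molecules of the two sides; both levels are run on one set of geometries, from B3LYP-D3(BJ)/def2-SVP; the energies are electronic, in the gas phase. This step's reaction energy reads -52.2 kcal/mol at B3LYP-D3(BJ)/def2-SVP and -57.7 kcal/mol at ωB97M-V/def2-TZVP; that is a shift of -5.5 kcal/mol. Within the class, over 67 counted steps, the median shift is -5.9 kcal/mol, with eight of ten between -7.6 kcal/mol and -4.9 kcal/mol; among those counted, this step lies inside that span. On a further step of the class, the reaction energy at ωB97M-V/def2-TZVP is estimated as the one at B3LYP-D3(BJ)/def2-SVP less 5.9 kcal/mol, give or take 1.7 kcal/mol, that span's farthest reach from its median; the margin tells how well the one level can stand in for the other in this class, not how accurate either is. This step by the rule: -52.2 kcal/mol less 5.9 kcal/mol comes to -58.1 kcal/mol, where ωB97M-V/def2-TZVP gives -57.7 kcal/mol, 0.4 kcal/mol away, inside the margin.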